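Look first at what sits around the reacting atoms in `[H]/N=[CH:8]\[O:3][C:7](=O)[OH:1]`. C8 carries one hydrogen, a double bond to a nitrogen that bears its own hydrogen, and a single bond to the bridging oxygen O3. On the other side of O3 sits C7, which bears a carbonyl oxygen and the hydroxyl oxygen O1. The hydrogen on C8 is called H8 after its carbon, which keeps its label in a second drawing of the same reactant, `[H]/N=[CH:8]\[O:3][C:7](=O)O`.

Two channels fork from this one reactant. Channel 2 is drawn as `[H]/N=[CH:8]\[O:3][C:7](=O)[OH:1]>>O=[C:7]=[O:3].[H]/N=[CH:8]\[OH:1]`. Between the two sides C8-O1 forms, C8-O3 and C7-O1 break, and C7-O3 rises to a double bond. In the products O1 sits on C8 as a hydroxyl group, and C7 with its two remaining oxygens is carbon dioxide. Channel 1 is drawn as `[H]/N=[CH:8]\[O:3][C:7](=O)O>>O=[CH:7]O.N=[C:8]=[O:3]`. Here C7-H8 forms, C8-H8 and C7-O3 break, and C8-O3 rises to a double bond. In the products the former H8 sits on C7 in formic acid, and C8 with O3 and the nitrogen makes up isocyanic acid. At the saddle point of each channel the reacting atoms form a ring of four atoms. The fork is a matter of what changes carbon: O1 goes from C7 to C8 in channel 2, H8 from C8 to C7 in channel 1.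

What would a chemist make of this from the drawings alone? The forecaster reasoned that a hydride carried across a four-membered ring would suffer from poor overlap. It thought that the break of C7-O3 would load a second large electronic change onto that same ring. The forecaster reasoned that the oxygen shift of channel 2 would avoid the orbital mismatch of a bridging hydride. It argued that the flow of electrons from O1 to C8 and from O3 to C7 would be well matched. It reasoned that carbon dioxide would be a very stable product to form. The forecaster expected that channel 2 would have the lower barrier, and it guessed a size for the gap between the two.

What follows is electronic energy at B3LYP-D3/TZVP in the gas phase wherever nothing else is named, with each barrier counted from the reactant as the data set optimised it on its own. The energies are the RGD1 data set's own, at B3LYP-D3/TZVP; the set assigned each saddle point to its reaction with a trained classifier and reports no path followed from any of them at a DFT level; bond orders and charges are ours, at B3LYP-D3(BJ)/def2-SVP on the data set's geometries. The blind forecast that channel 2 would have the lower barrier holds: the barrier in electronic energy at B3LYP-D3/TZVP in the gas phase (above the reactant as the data set optimised it on its own) on channel 2, 47.2 kcal/mol, is lower than that on channel 1, 74.6 kcal/mol. On the size of the gap, the blind forecast of 8.0 kcal/mol for the gap by which channel 2 would lie below the other, both barriers taken in electronic energy at B3LYP-D3/TZVP in the gas phase (above the reactant as the data set optimised it on its own), came out 19.4 kcal/mol too small.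

Read from the one shared reactant, the barrier in electronic energy at B3LYP-D3/TZVP in the gas phase (above the reactant as the data set optimised it on its own) of channel 2 lies 27.4 kcal/mol below that of channel 1. No winner is named among these channels: the data set holds further channels from this reactant that are not told here.

Now the two product sides, each a pair of molecules: the reaction energy in electronic energy at B3LYP-D3/TZVP in the gas phase (between the molecules of the two sides, each as the data set optimised it on its own) on channel 2, -9.8 kcal/mol, is lower than that on channel 1, -0.1 kcal/mol.

What of the saddle points themselves? Charges are IAO charges and bond orders are Wiberg bond orders in the IAO basis, at B3LYP-D3(BJ)/def2-SVP on the data set's geometries. The transition state is central in both channels. On the overall share of bond change, the mean share of their change in bond order that the three forming and breaking bonds have made at the transition state of channel 1, 51%, and that at the transition state of channel 2, 50%, are about the same. The next question is how evenly that change is spread over the bonds: the synchronicity at the transition state of channel 2, 0.77, is smaller than that at the transition state of channel 1, 0.90. Bond by bond, C8-O3 is further along than C8-O1 at the transition state of channel 2, and C8-O3 is further along than C7-O1 at the transition state of channel 2. Turning to channel 1, C7-O3 is further along than C7-H8 at the transition state of channel 1.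

Last come the charges on the three atoms that both rings share. Channel 2 shows a charge of 0.26 e on C8 at the transition state of channel 2, a charge of 0.64 e on C7 and a charge of -0.48 e on O3. Channel 1 shows a charge of 0.41 e on C8 at the transition state of channel 1, a charge of 0.58 e on C7 and a charge of -0.44 e on O3. The atom that changes carbon bears a charge of -0.49 e on O1 at the transition state of channel 2 in the one ring and a charge of 0.07 e on H8 at the transition state of channel 1 in the other.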